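The groups on the reacting atoms can be read straight off the drawing: `CC[C@H:5]([OH:9])[CH3:4]>>CC[CH:5]=[O:9].[CH4:4]`. Sorted by what happens to the bonds, this step stands with steps that start from one molecule, from two public data sets, recomputed at one level, in which likewise a carbon-hydrogen bond forms, a carbon-carbon bond breaks, a hydrogen-oxygen bond breaks and a carbon-oxygen single bond becomes a double bond. For the class it counts which bonds change and which of them share an atom, nothing else in the molecule; no member has more than 10 non-hydrogen atoms.

The starting molecule is a secondary alcohol whose stereocentre is C5. That carbon bears four different groups: the hydroxyl oxygen O9, the methyl carbon C4, an ethyl group and one hydrogen. O9 carries H9 and is otherwise bonded only to C5. C4 is a plain methyl group with three hydrogens of its own. H9 and C4 sit on two atoms bonded to each other, O9 and C5. C4-H9 forms, O9-H9 breaks, C5-C4 breaks, and C5-O9 rises to a double bond. At the saddle point C4, C5, O9 and H9 form a ring of four atoms. The step turns one molecule into two. One is propanal, an aldehyde with C5 as its carbonyl carbon, which now bears the ethyl group and one hydrogen. The other is methane, in which C4 now bears the former H9 as its fourth hydrogen.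

In this class one molecule passes through the saddle point; its barriers here are measured from the minimum at the reactant end of the path, at B3LYP-D3(BJ)/def2-SVP, gas phase, on that level's own geometries and harmonic frequencies. At absolute zero the vibrations still hold energy, the zero-point energy; its change up to the saddle point corrects the electronic barrier. The electronic barrier of this step, 87.1 kcal/mol, becomes 81.6 kcal/mol with zero-point energy: the correction amounts to -5.5 kcal/mol. Counted over 191 of the class's steps, the correction has a median of -4.9 kcal/mol; the middle four fifths reach from -5.7 kcal/mol to -3.9 kcal/mol; the step told here lies inside that range. A margin of 1.0 kcal/mol around the electronic barrier less 4.9 kcal/mol took in at least four in five of these steps: keep it for a further step. For this step the median correction gives 82.2 kcal/mol, the computed barrier 81.6 kcal/mol: a gap of 0.6 kcal/mol, inside the margin.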